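`COC(=O)[C@H]1[C@H](C(F)(F)F)[C@H:7]2[CH:2]=[N:8][C@@H:5]1[N:9]=[N:6]2`

Which bonds have to be broken at C7 and C5, and which made? You read that off the reaction as drawn: `COC(=O)[C@H]1[C@H](C(F)(F)F)[C@H:7]2[CH:2]=[N:8][C@@H:5]1[N:9]=[N:6]2>>COC(=O)[C@H]1[C@H](C(F)(F)F)[CH:7]=[CH:2][N:8]=[CH:5]1.[N:6]#[N:9]`. The step drawn here, read from left to right, is a retro-Diels-Alder loss of dinitrogen from the bicyclic adduct of an azine and an alkene.

Start on the left. You have one molecule, a bicycle with C7 and C5 as its bridgeheads. Three bridges of two atoms each run between them. One is the pair N6 and N9, joined by a double bond, with N6 on C7 and N9 on C5. One is the pair C2 and N8, also joined by a double bond, with C2 on C7 and N8 on C5. The third is a pair of saturated carbons: the one on C7 bears the trifluoromethyl group, and the one on C5 bears the methyl ester group. C7, C2 and C5 each carry one hydrogen.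

What breaks? C7-N6 and N9-C5, the links between the nitrogen pair and the bridgeheads. Is a link made between atoms that stand apart on the left? You will find none: the change lies in the bonds already there. C7-C2 rises to a double bond. C5-N8 rises to a double bond. N8-C2 drops to a single bond. N6-N9 is a triple bond on the right.

And what do you have on the right? Two molecules. One is dinitrogen, made of N6 and N9. The other is a ring of six atoms, five carbons and one nitrogen.

Reaction energies are differences between the separate, relaxed molecules of the two sides; all energies are electronic energies in the gas phase; the two levels differ in how the energy is computed, not in the structures: the geometries are those of B3LYP-D3(BJ)/def2-SVP. This step's reaction energy reads -31.2 kcal/mol at B3LYP-D3(BJ)/def2-SVP and -34.3 kcal/mol at ωB97M-V/def2-TZVP, a shift of -3.1 kcal/mol. Among the 538 steps counted for this class, shifts run from -3.6 kcal/mol to -2.4 kcal/mol in eight cases of ten, with a median of -3.1 kcal/mol; among those counted, this step lies inside that span. Given a further step of the class, its reaction energy at B3LYP-D3(BJ)/def2-SVP less 3.1 kcal/mol stands for the one at ωB97M-V/def2-TZVP, give or take 0.7 kcal/mol, as far as that span reaches from the median; the margin tells how well the one level can stand in for the other in this class, not how accurate either is. Worked on this step, -31.2 kcal/mol less 3.1 kcal/mol makes -34.3 kcal/mol: the value at ωB97M-V/def2-TZVP, to the tenth.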